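What could a forecaster see here, and what not? It could see two drawn structures, the bonds that change, the level and the medium. It could see no energy, no length and no bond order of the calculation. The reaction as drawn is `C[C:3](O)=[C:8](C)C.N[CH:1]=[O:5]>>C[C@@:3]1(O)[C@@H:1](N)[O:5][C:8]1(C)C`. Partner A is `C[C:8](C)=[C:3](C)O`, which bears C3 and C8, and partner B is `N[CH:1]=[O:5]`, which bears C1 and O5.

What does the drawing itself settle? C3 carries a hydroxyl group and a methyl group, C8 carries two methyl groups, and C1 carries an amino group and a hydrogen. The new bonds C3-C1 and C8-O5 form, and C3-C8 and C1-O5 each drop to a single bond. The product is a four-membered ring of C3, C1, O5 and C8. The drawing leaves three things open: the height of the barrier, the lengths of the two new bonds at the saddle point, and the place of that saddle point along the path.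

The forecaster reasoned that the two partners were mismatched in polarity. It reasoned that C8 would be the nucleophilic carbon of partner A and that O5 would be the electron-rich end of partner B. The amino group should push density onto O5 and should leave C1 a weak electrophile for C3. The forecaster concluded that no zwitterionic lead-in would be open to this step. It expected a roughly synchronous four-center transition state, and it judged such a closure of two double bonds to be electronically unfavorable. It inferred from this what the barrier above the complex should be. The forecaster expected both new bonds to be still long at the saddle point. It expected C3-C1 to be somewhat more advanced and a little shorter than C8-O5, because it mistook the carbon-carbon bond for the stiffer and more exothermic one to form, though a carbon-oxygen single bond is typically stiffer and about as strong or stronger. The forecaster thought the saddle point would sit central on the path.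

What has to be known before any height? The frontier orbitals of the two partners come to hand straight from their structures. Which pair of them lies closest? Partner A offers the HOMO of partner A at -5.5 eV at B3LYP-D3(BJ)/def2-SVP, and partner B offers the LUMO of partner B at 0.7 eV at B3LYP-D3(BJ)/def2-SVP. The gap from the HOMO of partner A to the LUMO of partner B at B3LYP-D3(BJ)/def2-SVP, 6.2 eV, is smaller than the gap from the HOMO of partner B to the LUMO of partner A at B3LYP-D3(BJ)/def2-SVP, 8.1 eV.

What does it cost to bend each partner into its shape at the saddle point? Energies are given in electronic energy at ωB97M-V/def2-TZVP//B3LYP-D3(BJ)/def2-SVP in the gas phase, unless something else is named, and a barrier is counted from the complex of the two partners. The answer comes at the level of the geometry: the electronic distortion energy of partner A at B3LYP-D3(BJ)/def2-SVP in the gas phase, 18.5 kcal/mol, is smaller than that of partner B, 29.3 kcal/mol.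

How high, then, does the saddle point stand above the complex? Keeping the structures of the saddle point and of the minima on both sides as B3LYP-D3(BJ)/def2-SVP gave them, the barrier in electronic energy above the complex of the two partners in the gas phase is 61.3 kcal/mol at B3LYP-D3(BJ)/def2-SVP, 62.1 kcal/mol at M06-2X/def2-TZVP and 59.6 kcal/mol at ωB97M-V/def2-TZVP. The blind forecast of 41.0 kcal/mol for the barrier in electronic energy above the complex of the two partners at ωB97M-V/def2-TZVP//B3LYP-D3(BJ)/def2-SVP in the gas phase lies 18.6 kcal/mol under the calculated value. The step closes with a reaction energy in electronic energy between the minima at the two ends of the path at ωB97M-V/def2-TZVP//B3LYP-D3(BJ)/def2-SVP in the gas phase that comes to 6.1 kcal/mol.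

Energies leave the geometry open, so the two new bonds need a look of their own. The optimised saddle point has a C3-C1 distance of 1.79 Å at the transition state, against a C3-C1 distance of 1.55 Å at the product end of the path. The blind forecast of 2.10 Å for C3-C1 at the transition state is 0.31 Å longer than the calculated value.

The carbon-oxygen contact is the second thing to check. The calculation shows a C8-O5 distance of 2.19 Å, against a C8-O5 distance of 1.45 Å at the product end of the path. The blind forecast of 2.15 Å for C8-O5 at the transition state is 0.04 Å shorter than the calculated value and counts as a hit.

Can a length alone say how far a bond has come? A second measure is needed here. Bond orders are Wiberg bond orders in the IAO basis, at B3LYP-D3(BJ)/def2-SVP. The two new bonds show C3-C1 with a bond order of 0.58 at the transition state and C8-O5 with a bond order of 0.28. The two bonds drawn double in the partners show C3-C8 with a bond order of 1.15 and C1-O5 with a bond order of 1.24. C3-C1 stands at 62% of its change in bond order, and C8-O5 stands at 31% of its change in bond order. The transition state is thus less synchronous than the forecaster expected. On average the two forming bonds stand at 47% of their change in bond order. The blind forecast that the transition state would be central holds: the transition state is central.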